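`C1(=O)N(C(C)C)c2c(c[c:8]([CH3:7])[c:9]([cH:10]2)-[c:6]2[c:1]([O:5]C(F)(F)F)ccc([cH:3]2)[C@@H]2C[C@H]2C(O)=O)C(C)(C1)C`

A: Start with the rings. A benzene ring is fused to a lactam ring. The lactam nitrogen carries an isopropyl group and sits beside the carbonyl carbon, a methylene group follows, and then comes a carbon with a pair of methyl groups, bonded to the benzene ring. A further benzene ring hangs from the first by the single bond C9-C6.

B: What does that further ring carry?

A: A trifluoromethoxy group, and a cyclopropane ring on the carbon bonded to C3. The neighbouring cyclopropane carbon holds a carboxylic acid, and both of these stereocentres are drawn. Here is the whole molecule: `C1(=O)N(C(C)C)c2c(c[c:8]([CH3:7])[c:9]([cH:10]2)-[c:6]2[c:1]([O:5]C(F)(F)F)ccc([cH:3]2)[C@@H]2C[C@H]2C(O)=O)C(C)(C1)C`.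

B: Where do the geometries and energies come from?

A: Energies and geometries come from OrbMol v2, which is a neural network potential.

B: And what moves in this molecule?

A: The motion is a biaryl-type turn through the plane.

B: Which atoms flank the turning bond?

A: Around C9-C6, C10 bears a hydrogen, C8 bears a methyl group, C3 bears a hydrogen and C1 bears an ether oxygen. C10 is bonded to the ring carbon that holds the lactam nitrogen, and O5 carries the trifluoromethyl group.

B: Which atoms meet on the way through?

A: Going through the plane brings C8 past C3 and C10 past C1.

B: How do the ring planes travel along the path?

A: The angle between the two ring planes goes from about 60° at the outset to 3° at the top and to about 65° at the finish. The dihedral angle C8-C9-C6-C1 is -176° at the top.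

B: How near do the edges come at the top?

A: On the edge where C8 faces C3, the closest contact at the top is H7···H3 at 1.88 Å. On the edge where C10 faces C1, the closest contact at the top is H10···O5 at 2.00 Å.

B: Does the frame around the turning bond give way?

A: At the outset C9-C6 is 1.49 Å, at the top 1.51 Å, at the finish 1.49 Å. The angle C8-C9-C6 is 122° at the outset, 125° at the top and 121° at the finish.

B: What reference stands behind these numbers?

A: The potential was built to copy ωB97M-V/def2-TZVPD.

B: And what does the passage cost?

A: Barriers start from the starting form, in gas-phase electronic energy, unless said otherwise. The path holds a climb of 13.3 kcal/mol in electronic energy to the saddle point and a free energy barrier of 16.0 kcal/mol at 298 K (low modes after Grimme). The path was traced from a single initial conformer.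

B: How do the start and the end compare?

A: The end lies at 0.6 kcal/mol in electronic energy against the start, which counts as level. In free energy at 298 K, the end minus the start is 0.7 kcal/mol.

B: And the passage with the edges exchanged?

A: The passage with C8 facing C1 was not computed.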